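Bonds to make and break, read off the labels of `C[N+:1](C)([CH2-:7])[CH2:3][CH2:4]C#N>>C[N:1](C)[CH3:7].N#C[CH:4]=[CH2:3]`. The step drawn here, read from left to right, is an alpha',beta elimination of a free ammonium ylide over five centres, the ylide carbon taking the beta hydrogen, giving an alkene and a tertiary amine. H4-C7 is the one bond that forms, while H4-C4 and C3-N1 break. The reactant `[CH2-:7][N+:1](C)(C)[CH2:3][CH2:4]C#N` is a single molecule. N1 bears the positive formal charge and four carbons: two methyl groups, the methylene C3, and C7, which has two hydrogens and the negative formal charge. C3 is joined to C4, and C4 carries the cyano group, H4 and one further hydrogen. Two neutral molecules come out. In `C[N:1](C)[CH3:7]`, N1 is an uncharged amine nitrogen with three methyl groups, C7 now being a methyl carbon that holds the former H4. In `[CH2:3]=[CH:4]C#N`, C4-C3 rises to a double bond, with C3 a terminal methylene and C4 bearing the cyano group and one hydrogen. Both barriers are electronic energies in the gas phase, counted from the reactant at its lowest located minimum, on geometries from B3LYP-D3(BJ)/def2-SVP. From B3LYP/def2-SVP to B3LYP-D3(BJ)/def2-SVP this step's barrier goes from 2.5 kcal/mol to 2.9 kcal/mol: by +0.4 kcal/mol. Over 35 steps of the class, computed alike, that change has a median of 0.0 kcal/mol; its middle eight tenths run from -0.2 kcal/mol to +0.6 kcal/mol: this step lies inside that span. Little comes from the class's median move, 0.0 kcal/mol, so look to the allowance; what carries over to a next step computed alike is the barrier at B3LYP/def2-SVP plus the class's median, with an allowance of 0.6 kcal/mol, as an estimate of the barrier at B3LYP-D3(BJ)/def2-SVP: eight of ten or more of the steps counted came within the allowance. This step's own barriers, 2.5 kcal/mol at B3LYP/def2-SVP and 2.9 kcal/mol at B3LYP-D3(BJ)/def2-SVP, differ by 0.4 kcal/mol; the median puts the sum at 2.5 kcal/mol, a distance of 0.4 kcal/mol: within the allowance. The 35 steps counted include this step.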